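Start with the groups at the reacting atoms, reading `C[N-:3][N+:2]#[C:9]C(F)(F)F.Fc1cc(F)cc(C[C:1]#[CH:7])c1>>C[n:3]1[n:2][c:9](C(F)(F)F)[c:1](Cc2cc(F)cc(F)c2)[cH:7]1` from left to right. The step drawn here, read from left to right, is a 1,3-dipolar cycloaddition of a nitrile imine to an alkyne. In the nitrile imine the chain of reacting atoms runs C9, N2, N3. N3 carries a methyl group and the formal negative charge. N2 stands in the middle with the formal positive charge and bears no substituent. C9 is joined to N2 by a triple bond as drawn, and it carries the trifluoromethyl group. The alkyne is terminal, with its triple bond between C1 and C7: C7 bears the hydrogen and C1 bears a methylene group. That methylene group links on to a phenyl ring with two fluorine atoms, each meta to the methylene carbon.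

Two bonds form. C9-C1 joins the carbon with the trifluoromethyl group to the internal alkyne carbon, and N3-C7 joins the methylated nitrogen to the terminal alkyne carbon. These two new bonds close a five-membered pyrazole ring through N3, N2, C9, C1 and C7. The trifluoromethyl group and the methylene group now stand on adjacent ring carbons, and the hydrogen on C7 stands next to the methylated N3. Neither C9-N2 nor C1-C7 remains a triple bond in the product.

Counted from the complex of the two partners: electronic energies, gas phase, geometries from B3LYP-D3(BJ)/def2-SVP throughout. At B3LYP/def2-SVP this step's barrier is 13.1 kcal/mol, at B3LYP-D3(BJ)/def2-SVP 11.6 kcal/mol: a move by -1.5 kcal/mol. In its class 121 steps are computed alike, median move -1.9 kcal/mol; eight of ten of those steps lie between -2.8 kcal/mol and 0.0 kcal/mol: this step lies inside that span. On a next step computed alike the B3LYP/def2-SVP barrier and the class's median together estimate the barrier that B3LYP-D3(BJ)/def2-SVP would give, allowance 1.9 kcal/mol: in eight of ten cases or more a counted step stayed within the allowance. By themselves this step's two barriers differ by 1.5 kcal/mol; adding the median gives 11.2 kcal/mol and leaves 0.4 kcal/mol: within the allowance. The 121 steps counted include this step.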